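`[CoH:4]<-1(<-[P:3](C)(C)c2ccccc2)(<-[C-]#[O+])(<-[CH2:5]=[CH:1]1COc1cccc2CCN(C)CCc21)<-[C-]#[O+]`

Start with what stays put: the ether arm on C1, ending in a benzazepine ring with a methyl group on its nitrogen, comes through this step untouched, and P3 stays on Co4 with all its groups. The molecule is a cobalt hydride holding an allyl aryl ether side-on: `[CoH:4]<-1(<-[P:3](C)(C)c2ccccc2)(<-[C-]#[O+])(<-[CH2:5]=[CH:1]1COc1cccc2CCN(C)CCc21)<-[C-]#[O+]>>[Co:4](<-[C-]#[O+])(<-[P:3](C)(C)c1ccccc1)(<-[C-]#[O+])[C@H:1](COc1cccc2CCN(C)CCc12)[CH3:5]`. The step is a hydride shift from cobalt to the end carbon of a bound alkene. Reading the starting form, C1 and C5 are the alkene carbons held side-on by Co4, H4 is the hydride, and C1 carries the ether arm. In the final form, C1 is an alkyl carbon bonded to Co4, and C5 is a methyl group that now holds the former H4. In the starting complex Co4 carries dimethylphenylphosphine and two carbon monoxide ligands. Geometries and energies come from a neural network potential, OrbMol v2; OrbMol v2 imitates ωB97M-V/def2-TZVPD, and a small network taught at that level on similar steps corrected both geometries and energies. Worth pinning down before going on: at the start P3 stands opposite H4 on Co4, and at the end it stands beside H4.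

The forecaster was given the structures, the type of step, the method and a remark on the start, but no number. The forecaster read the start as saturated and judged that insertion would leave an electron-short alkyl, which the new methyl group could partly repair by lending a carbon-hydrogen bond to the metal. It reasoned that H4 was only moderately loosened and that the alkene had to turn before H4 could reach C5, at some cost, while still treating cobalt hydride migrations as intrinsically easy. It expected the phosphine to enrich the metal and hold the alkene a little tighter, and it judged that the substituent on C1 pushed the metal towards a more hindered secondary alkyl. For the overall energy, it weighed a strong carbon-hydrogen bond and a cobalt-carbon bond against the lost cobalt-hydrogen bond and alkene pi bond, and against lost saturation and crowding. It expected a hydrogen contact from the methyl group, or weak help from the ether oxygen, to leave the step mildly downhill. It pictured an early, hydride-like saddle point, with H4 still firmly on the metal.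

Now the calculation, energies in hand. Barriers are counted from the starting minimum, as gas-phase electronic energy. The path climbs over a saddle point 10.7 kcal/mol above the start. One starting conformer underlies the barrier. On the barrier verdict, the guess for the barrier, 11.0 kcal/mol, turned out 0.3 kcal/mol too high. Where does the step end up? The second minimum sits 1.4 kcal/mol above the first, which leaves 9.3 kcal/mol for the reverse step. The guess for end minus start, -4.0 kcal/mol, was 5.4 kcal/mol too low. The electronic energies contain no zero-point energy, while a hydrogen moves in this step.

On to the lengths. C5-H4 forms while Co4-H4 and Co4-C5 turn into an agostic contact. How far has H4 travelled on its way to C5? At the top of the barrier C5-H4 is 1.67 Å, in the final form 1.17 Å. On C5-H4 in the transition state the forecaster named 1.75 Å, which is 0.08 Å too long. And how firmly does the metal keep it? Co4-H4 passes from 1.46 Å through 1.49 Å at the top of the barrier to 1.73 Å. The guess for Co4-H4 at the saddle point, 1.53 Å, turned out 0.04 Å too long. Co4-C5 runs from 2.07 Å in the starting form to 2.11 Å at the top of the barrier and to 2.20 Å in the final form. At the end H4 and C5 are held by Co4 in an agostic contact that is not drawn. What happens to the alkene carbons meanwhile? At the top of the barrier C1-C5 reads 1.40 Å; it is 1.39 Å in the starting form and 1.50 Å in the final form. Co4-C1 is 2.06 Å at the top of the barrier and 1.95 Å in the final form. For the shape of the moving part, the angle C1-Co4-H4 is 88° at the top of the barrier, and at the top of the barrier the angle Co4-H4-C5 comes to 83°. The alkene starts turned across the bond from Co4 to H4 and has not fully lined up at the saddle point.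

A few margin notes to finish. All three points were treated with paired spins, as a singlet. One arrangement of the ligands was computed. No other reactive group of the molecule was examined. Only this step of the cycle was computed.

The calculation did not choose which carbon ends on cobalt; the drawing set it.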